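`CC(C)(C)[CH:4]=[N+:9]=[N-:7].CS[CH:1]=[CH2:8]`

The bonds change within a ring of five atoms, C4, N9, N7, C1 and C8. Three of them come from the diazo compound `CC(C)(C)[CH:4]=[N+:9]=[N-:7]`, in which C4 carries the tert-butyl group and a hydrogen, N9 bears the formal positive charge and the terminal N7 the formal negative charge. The other two come from the vinyl sulfide `CS[CH:1]=[CH2:8]`, in which C1 carries the methylthio group and C8 is the unsubstituted methylene end. The product `CS[C@@H:1]1[N:7]=[N:9][C@H:4](C(C)(C)C)[CH2:8]1` is a five-membered heterocycle that holds both nitrogen atoms next to each other. Reading the drawn structures against one another gives the list of changes. C4-C8 forms between the diazo carbon and the methylene end. N7-C1 forms between the terminal nitrogen and the carbon that bears sulfur. C4-N9 drops to a single bond, and C8-C1 drops to a single bond as well. The nitrogen-nitrogen link stays drawn as a double bond on both sides of the arrow, and the formal charges are gone in the product.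

The drawings leave several things open. How long are the two new bonds at each place along the path, and what bond order do they have there? Where on the path does the energy reach its top, and how high is that top? Do the bond changes come in one stage or in several?

Two conventions are needed for what comes next. Throughout, charges are IAO charges and bond orders are Wiberg bond orders in the IAO basis. For the energies, barriers are counted from the complex of the two partners; unless something else is named they are given in electronic energy, in the gas phase, at B3LYP-D3(BJ)/def2-SVP.

The place to begin is the reactant end of the path, with attention on the two gaps that separate C4 from C8 and N7 from C1. In the calculation, 1% into the stretch of the path in which the bonds change, the electronic energy at B3LYP-D3(BJ)/def2-SVP in the gas phase stands at 6.8 kcal/mol above the complex of the two partners; C4-C8 is 2.67 Å long (bond order 0.06), N7-C1 is 2.75 Å long (0.05).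

The next thing to look at is the top of the energy profile, again through the same two distances and their bond orders. As for its place, the transition state comes at 39% of the stretch of the path in which the bonds change. At that place, 39% into the stretch of the path in which the bonds change, the electronic energy at B3LYP-D3(BJ)/def2-SVP in the gas phase stands at 15.8 kcal/mol above the complex of the two partners; C4-C8 is 2.20 Å long (bond order 0.38), N7-C1 is 2.37 Å long (0.27). On the question of position, judged by how far the bond changes have come, the transition state is early. On the question of stages, along the path the bonds change in one stage.

How does each new bond proceed through the stretch? According to the computed bond orders, C4-C8 reaches half of its change at 46% of the stretch of the path in which the bonds change, and N7-C1 reaches half of its change at 56% of that stretch.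

What remains is the height of the top. The path itself yields a barrier of 15.8 kcal/mol in electronic energy above the complex of the two partners at B3LYP-D3(BJ)/def2-SVP in the gas phase. A single-point energy on the same geometries gives a barrier of 17.8 kcal/mol in electronic energy above the complex of the two partners at ωB97M-V/def2-TZVP//B3LYP-D3(BJ)/def2-SVP in the gas phase.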